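`C[CH2:2][C:8](=[C:7]=N)[NH2:1]`

Which groups sit at the reacting atoms? C8 carries an amino group through N1 and an ethyl group through C2, the methylene carbon of that ethyl group, and a double bond joins C8 to C7. C7 is the central carbon of a cumulated chain: it has one double bond to C8 and a second to a nitrogen that bears one hydrogen, and it carries no other group. The reactant is thus a neutral open-chain ketenimine with both of its substituents on C8.

The step is drawn as `C[CH2:2][C:8](=[C:7]=N)[NH2:1]>>[H]/N=[C:7](/[C-:8]=[NH2+:1])[CH2:2]C`. By its class are meant the steps of two public data sets, computed anew, that share its pattern of bonds formed, broken and changed in order between the same elements.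

Which bonds change between these atoms? The C2-C8 bond breaks and the C2-C7 bond forms, so the ethyl group passes from C8 to the neighbouring carbon C7. In the same step C8-C7 drops to a single bond and C8-N1 rises to a double bond. The methyl end of the ethyl group stays attached to C2, and no hydrogen changes its atom: N1 has two in both structures, and the nitrogen on C7 has one.

What shape do the reacting atoms take at the saddle point? C2, C7 and C8 form a three-membered ring there, and C8-N1 lies outside that ring.

What is new in the product? C7 is now an imine carbon that bears the ethyl group and C8. C8 bears no substituent beyond C7 and N1 and has a formal negative charge, and N1 has a formal positive charge, so the molecule remains neutral overall.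

On geometries from B3LYP-D3(BJ)/def2-SVP throughout: electronic energies in the gas phase, with barriers from the minimum at the reactant end of the path. This step's barrier reads 52.6 kcal/mol at B3LYP/def2-SVP and 51.9 kcal/mol at B3LYP-D3(BJ)/def2-SVP, a move by -0.7 kcal/mol. Its class, 116 steps computed alike, has a median of -0.1 kcal/mol for that change, with eight of ten from -0.6 kcal/mol to +0.3 kcal/mol: this step lies under the lower end of that span. A small median move, -0.1 kcal/mol: what counts on a next step of this class computed alike is the allowance, 0.5 kcal/mol around the barrier at B3LYP/def2-SVP with the median added: it held in eight of ten or more of these steps. On this step itself 52.6 kcal/mol with the median added gives 52.5 kcal/mol, 0.6 kcal/mol from the 51.9 kcal/mol at B3LYP-D3(BJ)/def2-SVP: outside that allowance; taken as it is, the barrier at B3LYP/def2-SVP misses that at B3LYP-D3(BJ)/def2-SVP by 0.7 kcal/mol; this step is one of the 116 steps counted.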